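The question: what path leads from the azimine `C/N=[N+](\C)[N-]C(C)=O` and the alkene `C=COC` to the ring `CO[C@H]1CN(C)N(C)N1C(C)=O`, how high is its barrier, and where on that path does the transition state lie?

At the reactant end of the path stand the two partners as drawn, `CC(=O)[N-:7]/[N+:6](C)=[N:4]/C` and `CO[CH:2]=[CH2:5]`. In the azimine, three nitrogen atoms form a chain. N4 carries a methyl group and is joined by a double bond to N6. N6 carries the second methyl group and the positive formal charge. N7 carries the negative formal charge and an acetyl group. In the alkene, C2 carries the methoxy group, C5 is the methylene end, and a double bond joins the two.

The drawn product tells which bonds must change. Two bonds form, N4-C5 and N7-C2. N4-N6 drops to a single bond, and C5-C2 drops to a single bond. The atoms C2, N7, N6, N4 and C5 then make up a ring of five atoms, and the drawing of that ring carries no formal charges. The acetyl group stays on N7, the methoxy group stays on C2, and N4 and N6 each keep their methyl group.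

The step drawn here, read from left to right, is a 1,3-dipolar cycloaddition of an azimine to an alkene.

Three things are open. How high is the barrier? Where does the transition state lie on the path? And does the path run in one stage or in several?

For the energies, barriers are counted from the complex of the two partners; unless something else is named they are given in electronic energy, in the gas phase, at B3LYP-D3(BJ)/def2-SVP. For the bonds, by bond order is meant the Wiberg bond order in the IAO basis, by charge the IAO charge.

The atoms to watch are the two pairs that must bond, N4 with C5 and N7 with C2. At the saddle point, 46% into the stretch of the path in which the bonds change, the electronic energy at B3LYP-D3(BJ)/def2-SVP in the gas phase stands at 11.1 kcal/mol above the complex of the two partners; N4-C5 is 2.12 Å long (bond order 0.40), N7-C2 is 2.23 Å long (0.28). As for its place on the path, the transition state comes at 46% of the stretch of the path in which the bonds change, and judged by how far the bond changes have come, the transition state is early. The transition state is endo, and the reacting atoms in it form a ring of five atoms.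

The climb to it comes out as an 11.1 kcal/mol barrier in electronic energy above the complex of the two partners at B3LYP-D3(BJ)/def2-SVP in the gas phase. Beside it stands a 15.4 kcal/mol barrier in electronic energy above the complex of the two partners at ωB97M-V/def2-TZVP//B3LYP-D3(BJ)/def2-SVP in the gas phase.

How does the path run as a whole? The path runs in one stage.

Beyond the saddle point, the same two pairs of atoms are the ones to look at once more. 74% into the stretch of the path in which the bonds change, the electronic energy at B3LYP-D3(BJ)/def2-SVP in the gas phase stands at 2.1 kcal/mol below the complex of the two partners; N4-C5 is 1.74 Å long (bond order 0.81), N7-C2 is 1.92 Å long (0.62).

At 74% of that stretch the path is not yet at its end: the energy there lies 33.9 kcal/mol above the minimum at the product end of the path. The calculation gives a reaction energy of -36.0 kcal/mol in electronic energy between the minima at the two ends of the path at B3LYP-D3(BJ)/def2-SVP in the gas phase.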